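`C[O:9][C@H:3](C)[C@@H:6](C)[NH:7]O`

Take nothing on trust; start with what is drawn. C3 carries a methyl group, a hydrogen and the methoxy oxygen O9. Its neighbour C6 carries a methyl group, a hydrogen and N7, the nitrogen of a hydroxylamino group. C3 and C6 are joined to each other. The reaction as drawn is `C[O:9][C@H:3](C)[C@@H:6](C)[NH:7]O>>C[O:9][C@@H:6](C)[C@H:3](C)[NH:7]O`.

Compare the labels on the two sides. C3-O9 breaks and C6-N7 breaks; C3-N7 forms and C6-O9 forms. Both methyl groups stay on their carbons. The drawing alone gives neither the sequence nor the cost.

The forecaster reasoned that both sides shared one constitution, so the energy change should be close to neutral and the transition state should sit centrally on the path. The forecaster reasoned that N7 carried a lone pair and would lean toward C3 first, bridging C3 and C6. O9 would then slide over to C6 as the bridge developed. C3-N7 should therefore form ahead of the loss of C6-N7. The forecaster pictured a path in two stages through one saddle: bridging by N7, then transfer of O9 and release of C6-N7. The forecaster argued that the barrier would come from four sigma bonds reorganising at once with lone-pair bridging as the only help.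

Each of these claims now goes before the calculation. What follows is electronic energy at B3LYP-D3(BJ)/def2-SVP in the gas phase wherever nothing else is named, with each barrier counted from the minimum at the reactant end of the path. By bond order is meant the Wiberg bond order in the IAO basis, by charge the IAO charge.

Begin with the two bonds that must break: how long are C3-O9 and C6-N7 near the start of the stretch? In the calculation, 2% into the stretch of the path in which the bonds change, the electronic energy at B3LYP-D3(BJ)/def2-SVP in the gas phase stands at 30.3 kcal/mol above the minimum at the reactant end of the path; C3-N7 is 2.46 Å long (bond order 0.03), C6-O9 is 2.34 Å long (0.02), C3-O9 is 1.69 Å long (0.81), C6-N7 is 1.61 Å long (0.91).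

Do the four bonds change as one, or in sequence? Along the path C6-N7 changes before C6-O9. And the two bonds of the oxygen? Along the path C6-O9 lags behind C3-O9. The blind forecast that the path would run in two stages does not hold: along the path the bonds change in one stage. On the pair C3-N7 and C6-N7, the forecast that C3-N7 would change before C6-N7 along the path has the numbers leaning against it: they put the breaking of C6-N7 ahead, though not by enough on every measure for a firm call.

Has C3-N7 any bond order at the top of the climb, and has C6-O9? On the computed path, 50% into the stretch of the path in which the bonds change, the electronic energy at B3LYP-D3(BJ)/def2-SVP in the gas phase stands at 89.3 kcal/mol above the minimum at the reactant end of the path; C3-N7 is 2.19 Å long (bond order 0.36), C6-O9 is 2.01 Å long (0.32), C3-O9 is 2.09 Å long (0.26), C6-N7 is 2.06 Å long (0.33).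

Where, then, does the transition state lie? The transition state lies at 50% of the stretch of the path in which the bonds change. The blind forecast that the transition state would be central holds: the four forming and breaking bonds have made 52% of their change in bond order at the transition state, on average: by that measure (under 40% early, over 60% late) it is central; where it lies on the way, in per cent of the stretch, is another measure.

How high is that saddle point? The calculation gives a barrier of 97.1 kcal/mol in electronic energy above the minimum at the reactant end of the path at ωB97M-V/def2-TZVP//B3LYP-D3(BJ)/def2-SVP in the gas phase. The path itself carries a barrier of 89.3 kcal/mol in electronic energy above the minimum at the reactant end of the path at B3LYP-D3(BJ)/def2-SVP in the gas phase. The blind forecast of 50.0 kcal/mol for the barrier in electronic energy above the minimum at the reactant end of the path at B3LYP-D3(BJ)/def2-SVP in the gas phase lies 39.3 kcal/mol under the calculated value.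

What remains? At 50% of the stretch of the path in which the bonds change the path is not yet at its end: the energy there lies 89.5 kcal/mol above the minimum at the product end of the path. Then comes a reaction energy of -0.2 kcal/mol in electronic energy between the minima at the two ends of the path at B3LYP-D3(BJ)/def2-SVP in the gas phase.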